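`Br[c:3]1[n:2][n:8][cH:5][n:9][n:4]1.C[C:7]#[CH:6]>>C[C:7]1=[CH:6][C@:3]2(Br)[N:2]=[N:8][C@H:5]1[N:9]=[N:4]2`

`COC(=O)C[c:3]1[n:2][n:8][cH:5][n:9][n:4]1.C[C:7]#[CH:6]>>COC(=O)C[C@@:3]12[N:2]=[N:8][C@@H:5]([N:9]=[N:4]1)[C:7](C)=[CH:6]2`

One class holds both reactions shown: taken from left to right as drawn, either one is a Diels-Alder reaction of an azine with an alkyne.

The bromo member and the (methoxycarbonyl)methyl member share one alkyne and one ring type. On the left-hand side of each stand propyne, with its methyl group on C7 and its hydrogen on C6, and a tetrazine, a six-membered ring running C3, N2, N8, C5, N9, N4 with hydrogen on C5. The right-hand side of each is a single bicyclic molecule: C3 and C5 are bridgeheads, linked by three bridges of two atoms each, N2=N8, N4=N9 and C6=C7. The right-hand side has two bonds that the left-hand side lacks, C3-C6 and C5-C7. No connection between atoms is gone; the other changes are changes of bond order. C6-C7 is a triple bond on the left-hand side and a double bond on the right-hand side. C3-N2, C3-N4, N8-C5 and N9-C5 drop to single bonds, and N2-N8 and N4-N9 rise to double bonds. The one group changed is the substituent on C3, an atom whose bonds change, and it stays there on both sides. In the bromo member, bromine is bonded directly to C3. In the (methoxycarbonyl)methyl member, a methylene carbon is bonded to C3 and carries the ester group.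

Both reaction energies are defined alike: the difference between the separate, relaxed molecules of the two sides, with the left-hand side subtracted; lower means more negative or less positive, and a lower member is named only where the two differ by more than 1.0 kcal/mol; the same structures, those optimised in the gas phase, are used in both media; the four reaction energies are electronic energies, computed at B3LYP-D3(BJ)/def2-SVP.

In the gas phase the reaction energy of the bromo member is -39.5 kcal/mol and that of the (methoxycarbonyl)methyl member -40.6 kcal/mol; the (methoxycarbonyl)methyl member's reaction energy is the lower of the two, by 1.1 kcal/mol.

For the reaction energy in a conductor-like polarizable continuum model of toluene the calculation returns -37.8 kcal/mol for the bromo member and -38.4 kcal/mol for the (methoxycarbonyl)methyl member: a difference of 0.6 kcal/mol, too close to call.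

On paper, the (methoxycarbonyl)methyl member's reaction forwards and the bromo member's backwards add up to an exchange, whose energy is the (methoxycarbonyl)methyl member's reaction energy less the bromo member's.

As the medium changes, the bromo member's reaction energy shifts by +1.7 kcal/mol, the (methoxycarbonyl)methyl member's by +2.2 kcal/mol; the difference was -1.1 kcal/mol and becomes -0.6 kcal/mol: a change of 0.5 kcal/mol.

For 100 counted pairs from 84 reactions of the class, 0.2 kcal/mol is the median size of a difference's change, 1.9 kcal/mol that of a reaction energy's shift; in eight pairs out of ten the change is 0.4 kcal/mol or less; of 82 pairs with a lower member in the gas phase, that member is still the lower in the conductor-like model of toluene in 78, the other one in none, and the call is too close in 4; the pairs counted for the class include this pair.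

In the case of one more pair from this class, the difference in the conductor-like model of toluene can be put equal to the one in the gas phase, a rule that is off by 0.4 kcal/mol or less eight times out of ten; the ranking is kept in 78 of 82 ranked pairs; single reaction energies are shifted at least twice as much, 1.9 kcal/mol against 0.2 kcal/mol in the median; what is measured is the change of medium, not the error of the continuum model.

The rule, applied to this pair, misses by 0.5 kcal/mol, outside the 0.4 kcal/mol allowed; the ranking that can be given in the gas phase, with the (methoxycarbonyl)methyl member lower, is too close to call in the conductor-like model of toluene.

How often such an estimate holds was counted on some computed cases of the class; for further cases it may hold less often.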